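Bonds to make and break in `C[C:7]#[N+:5][N-:3]/[CH:1]=[N:2]/c1ccc(C#N)cc1>>C[c:7]1[n:5][n:3][cH:1][n:2]1-c1ccc(C#N)cc1`: C7-N2 forms and none breaks. As drawn, from left to right, this step is a ring closure of an N-imidoyl nitrile imine to a 4H-1,2,4-triazole.

The reactant is an open chain running C7, N5, N3, C1, N2. At one end, C7 carries a methyl group and a triple bond to N5. N5 carries the formal plus charge, and its neighbour N3 carries the formal minus charge. N3 has a single bond to C1. At the other end, C1 carries one hydrogen and a double bond to N2, and N2 carries a para-cyanophenyl group. The two chain ends, C7 and N2, are the atoms that have to meet.

Joining them makes C7-N2 the new bond, and the drawn bonds along the chain shift with it. C7-N5 drops from a triple to a double bond. N3-C1 rises to a double bond. C1-N2 drops to a single bond.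

New in the product is a five-membered ring with no formal charges. C7 now bears the methyl group and N2 the para-cyanophenyl group, each as a ring atom, C1 bears its hydrogen, and N5 and N3 are neighbouring ring nitrogens with no substituent.

Measured from the reactant at its lowest located minimum, the two barriers share one level, B3LYP-D3(BJ)/def2-SVP, which also gave geometries and harmonic frequencies; the gas counts as ideal, 1 atm, 298.15 K; in this class one molecule passes through the saddle point. To the electronic barrier are added the changes in zero-point energy and thermal enthalpy and the entropy term, which is minus the temperature times the change in entropy. On this step a correction of +0.6 kcal/mol links the electronic barrier, 6.6 kcal/mol, to the barrier in free energy, 7.2 kcal/mol. One molecule keeps its translation and nearly all its rotation: the entropy term alone comes to +1.7 kcal/mol. 65 steps counted for the class: a median correction of +0.6 kcal/mol, four in five between 0.0 kcal/mol and +1.2 kcal/mol; this step's correction lies inside that range. The electronic barrier of a further step, raised by 0.6 kcal/mol, estimates the barrier in free energy; the margin, 0.6 kcal/mol, was enough for at least four in five counted steps. Here: 6.6 kcal/mol plus 0.6 kcal/mol makes 7.2 kcal/mol, against 7.2 kcal/mol computed: 0.0 kcal/mol apart, inside the margin.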